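`CC1(C)CO[CH:7]=[N:6]1`

Question: for the shift of H7 from C7 to N6 in `CC1(C)COC=N1`, how does the barrier respond when the level of theory is changed while the structures are kept?

Answer. Start from the structures as drawn. The reactant `CC1(C)CO[CH:7]=[N:6]1` is a ring of five atoms. C7 carries H7, is double-bonded to N6 and is single-bonded to the ring oxygen. N6 is joined on its other side to the ring carbon that bears the two methyl groups, and that carbon is linked through a methylene group to the oxygen. In the product `CC1(C)C[O+]=[C-:7][NH:6]1` the former H7 stands on N6, C7 has no hydrogen and is drawn with a negative formal charge, and the oxygen next to it is drawn with a positive one.

Two bonds change as drawn. C7-H7 breaks and N6-H7 forms. The drawn double bond C7-N6 drops to a single bond, and the drawn single bond between C7 and the ring oxygen rises to a double bond. The hydrogen passes between two atoms that are bonded to each other, so at the saddle point the reacting atoms C7, H7 and N6 form a ring of three atoms. The ring of five atoms stays closed throughout, and the methyl groups take no part in the bond changes.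

The convention for the energies comes next: the level is B3LYP-D3(BJ)/def2-SVP in the gas phase and the energies are given in electronic energy, unless something else is named; a barrier is counted from the minimum at the reactant end of the path. The saddle point and the minima on both sides were optimised at that level, and each other level is a single point on those structures.

What remains open? How high is the climb for this hydrogen shift? What does the dispersion term contribute to it? How does the number respond on going to the other level with its other basis set?

The shifts come before the barriers themselves. For the dispersion term the calculation gives a clear statement: at B3LYP-D3(BJ)/def2-SVP, in electronic energy, the D3(BJ) dispersion term moves the barrier, counted from the minimum at the reactant end of the path, by 0.0 kcal/mol, which counts as about the same. For the second change of level the calculation gives this result: in electronic energy in the gas phase, the change from B3LYP-D3(BJ)/def2-SVP to M06-2X/def2-TZVP//B3LYP-D3(BJ)/def2-SVP moves the barrier, counted from the minimum at the reactant end of the path, by 0.4 kcal/mol, which counts as about the same.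

Now the barriers in the same order of levels: the calculation gives that, keeping the structures of the saddle point and of the minima on both sides as B3LYP-D3(BJ)/def2-SVP gave them, the barrier in electronic energy above the minimum at the reactant end of the path in the gas phase is 71.5 kcal/mol at B3LYP-D3(BJ)/def2-SVP, 71.5 kcal/mol at B3LYP/def2-SVP and 71.1 kcal/mol at M06-2X/def2-TZVP.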